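The question: in `CC[C:3]#[N+:9][N-:1]C.C[C:8]#[C:4]Br>>CC[c:3]1[n:9][n:1](C)[c:8](C)[c:4]1Br`, which bonds change between which labelled atoms, and how high is the barrier of the step?

In the first molecule, C3 carries an ethyl group and N1 carries a methyl group, and these two atoms are the ends of a chain of three atoms, C3, N9 and N1. In the second molecule, C8 carries a methyl group and C4 carries a bromine atom, and these two carbons are the ends of a triple bond. The step drawn here, read from left to right, is a 1,3-dipolar cycloaddition of a nitrile imine to an alkyne.

The answer starts from the chain. C3 is joined to N9 by a triple bond. N9 bears the formal positive charge, and N1, joined to N9 by a single bond, bears the formal negative charge. The molecule as a whole is neutral. The neighbours of C3 are N9 and the methylene end of the ethyl group. The alkyne bears no formal charge, and neither of its two triple-bonded carbons bears hydrogen.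

Two bonds form between the molecules. C3-C4 joins the ethyl-bearing carbon of the chain to the bromine-bearing carbon of the alkyne. N1-C8 joins the methyl-bearing nitrogen to the methyl-bearing carbon of the alkyne. No bond breaks. C3-N9 is drawn triple among the reactants and as a ring bond in the product, and C4-C8 is drawn the same way.

The product is a neutral pyrazole: the two new bonds close a five-membered ring, and both formal charges are gone. C3 keeps the ethyl group, C4 the bromine atom, and N1 and C8 their methyl groups.

In this class two molecules meet at the saddle point; level, geometries and harmonic frequencies: B3LYP-D3(BJ)/def2-SVP, gas phase; both barriers count from the separated molecules. Added here is the change in zero-point energy, the energy that a molecule's vibrations keep even at absolute zero. In electronic energy 3.8 kcal/mol, with zero-point energy 4.8 kcal/mol: this reaction's correction comes to +1.0 kcal/mol. Four in five of 108 counted reactions of the class show a correction from +0.5 kcal/mol to +1.1 kcal/mol, median +0.8 kcal/mol. Adding 0.8 kcal/mol to the electronic barrier of each of these reactions gave the one with zero-point energy to within 0.3 kcal/mol in at least four cases in five: the margin to keep. 3.8 kcal/mol plus 0.8 kcal/mol makes 4.6 kcal/mol; computed: 4.8 kcal/mol; the gap, 0.2 kcal/mol, lies inside the margin.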